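Reading the drawing for myself: in `C/[C:3](=[N:1]/[CH:7]=[CH:8]/O)[C:2](N)=O>>C[C-:3]=[N+:1]=[CH:7][CH:8](O)[C:2](N)=O` the left side has a primary amide group on C3, joined through its carbonyl carbon C2, and C3 also carries a methyl group and a double bond to N1. The steps classed with this one are steps that start from one molecule, taken from a public data set and computed anew; they share one pattern of bonds with it: a carbon-carbon bond forms, a carbon-carbon bond breaks, a carbon-nitrogen single bond becomes a double bond and a carbon-carbon double bond becomes a single bond. For the class it counts which bonds change and which of them share an atom, nothing else in the molecule; no member has more than 9 non-hydrogen atoms.

The reactant is one open chain with no ring anywhere. From C3 it runs through the double bond to N1, then a single bond from N1 to C7, then a double bond from C7 to C8. C7 and C8 each carry one hydrogen, and C8 also carries a hydroxyl group. The two carbons that trade the amide group are C3 and C8, with N1 and C7 lying between them. C2 is bonded to C3 on the left side of the arrow and to C8 on the right: C2-C3 breaks and C2-C8 forms. C8-C7 drops to a single bond, and C7-N1 rises to a double bond. In the product, C8 bears the hydroxyl group, one hydrogen, C7 and the amide group. C3 bears just the methyl group and N1, and is drawn with a formal negative charge. N1 has double bonds to both C3 and C7, and is drawn with a formal positive charge.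

B3LYP-D3(BJ)/def2-SVP for energies, geometries and harmonic frequencies alike, an ideal gas at 298.15 K and 1 atm; in this class one molecule passes through the saddle point, and barriers count from the minimum at the reactant end of the path. A Gibbs free energy of activation adds to the electronic barrier the changes in zero-point energy, thermal enthalpy and, times minus the temperature, entropy. For this step the calculation gives 55.7 kcal/mol in electronic energy and 54.2 kcal/mol in free energy: its correction is -1.5 kcal/mol. 36 steps counted for the class: a median correction of -2.3 kcal/mol, four in five between -3.8 kcal/mol and -0.8 kcal/mol; this step's correction lies inside that range. With 2.3 kcal/mol taken off, the electronic barrier met the barrier in free energy within 1.5 kcal/mol in at least four of five counted steps; the same serves for a further step of the class. Here: 55.7 kcal/mol less 2.3 kcal/mol leaves 53.4 kcal/mol, against 54.2 kcal/mol computed: 0.8 kcal/mol apart, inside the margin.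

How often such an estimate holds was counted on some computed cases of the class; for further cases it may hold less often.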